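Exam question: follow the step below along its path, from the reactant end to the product end, and say where the transition state lies and in which sequence the bonds change.

The answer begins at the reactant end of the path, with the ether `[CH2:7]=[CH:2][CH2:9][O:3][c:12]1[cH:10][cH:4][cH:11][c:8](C(=O)N(C)C)[cH:6]1`. Its ring has six carbon atoms. O3 is joined to C12 of that ring and to C9 of an allyl chain, in which C9 carries C2 and C2 is doubly bonded to C7. C6 stands between C12 and C8 and carries a hydrogen, and C8 carries the dimethylamide group.

The step as drawn is `CN(C)C(=O)[c:8]1[cH:11][cH:4][cH:10][c:12]([O:3][CH2:9][CH:2]=[CH2:7])[cH:6]1>>CN(C)C(=O)[C:8]1=[CH:11][CH:4]=[CH:10][C:12](=[O:3])[C@H:6]1[CH2:7][CH:2]=[CH2:9]`. The step drawn here, read from left to right, is a Claisen-type [3,3]-sigmatropic rearrangement of an allyl vinyl or allyl aryl ether, sulfide or amine.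

Reading the two sides against each other, C6-C7 forms and O3-C9 breaks. C12-O3 rises to a double bond, C9-C2 rises to a double bond, and C2-C7 drops to a single bond. In the drawing of the product, C6 holds its hydrogen and the chain through C7, the ring carries the double bonds C8-C11 and C10-C4, and O3 is a ketone oxygen.

Unless the sentence names something else, read every energy as electronic energy at B3LYP-D3(BJ)/def2-SVP in the gas phase and every barrier as measured from the minimum at the reactant end of the path. The charges are IAO charges and the bond orders are of Wiberg's kind, in the IAO basis.

The bonds to watch are C6-C7 and O3-C9, the one that forms and the one that breaks. In the calculation, at 2% of the stretch of the path in which the bonds change, the electronic energy at B3LYP-D3(BJ)/def2-SVP in the gas phase is 9.6 kcal/mol above the minimum at the reactant end of the path, with C6-C7 at 2.64 Å (bond order 0.04), O3-C9 at 1.48 Å (0.88).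

Where does the transition state lie? The transition state is reached at 55% of the stretch of the path in which the bonds change. The six atoms C12, O3, C9, C2, C7 and C6 make up the ring in which the bonds form and break, and the shape of the transition state is a chair. The climb to that point comes out as a barrier of 30.0 kcal/mol in electronic energy above the minimum at the reactant end of the path at B3LYP-D3(BJ)/def2-SVP in the gas phase. Beside it stands a barrier of 36.8 kcal/mol in electronic energy above the minimum at the reactant end of the path at ωB97M-V/def2-TZVP//B3LYP-D3(BJ)/def2-SVP in the gas phase.

Do C6-C7 and O3-C9 change together or one after the other? Along the path O3-C9 changes before C6-C7. In the same calculation, at the transition state, O3-C9 is further along than C6-C7.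

How far have the two bonds come at the transition state? The two forming and breaking bonds have made 54% of their change in bond order at the transition state, on average: by that measure (under 40% early, over 60% late) it is central; where it lies on the way, in per cent of the stretch, is another measure. The path runs in one stage.

The same two bonds, C6-C7 and O3-C9, are the ones to read at the next point. Here, at 75% of the stretch of the path in which the bonds change, the electronic energy at B3LYP-D3(BJ)/def2-SVP in the gas phase is 26.8 kcal/mol above the minimum at the reactant end of the path, with C6-C7 at 1.97 Å (bond order 0.60), O3-C9 at 2.34 Å (0.12). At 75% of that stretch the path is not yet at its end: the energy there lies 16.3 kcal/mol above the minimum at the product end of the path. The step has a reaction energy that comes to 10.5 kcal/mol in electronic energy between the minima at the two ends of the path at B3LYP-D3(BJ)/def2-SVP in the gas phase.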